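`Cc1ccc(/[CH:7]=[CH:2]/[O:4][CH2:6][CH:1]=[CH2:5])cc1`

Start with what hangs on the chain. A tolyl group, a benzene ring with a methyl group para to the side chain, sits on C7. C7 is joined by a double bond to C2, and the tolyl group and O4 are drawn trans across that double bond. O4 is bonded to C6, a methylene group. C6 is bonded to C1, and C1 carries a double bond out to C5, a bare methylene end. The starting ether is `Cc1ccc(/[CH:7]=[CH:2]/[O:4][CH2:6][CH:1]=[CH2:5])cc1`. Of the six atoms C7, C2, O4, C6, C1 and C5, only C7 carries a group other than hydrogen, apart from the chain itself.

C7 and C5 are the two ends of this chain. C7-C5 forms and O4-C6 breaks in the same step. C2-O4 rises to a double bond and C6-C1 rises to a double bond, while C7-C2 drops to a single bond and C1-C5 drops to a single bond. The result is an aldehyde, `[CH2:6]=[CH:1][CH2:5][C@@H:7]([CH:2]=[O:4])c1ccc(C)cc1`, with an allyl chain and the tolyl group both on C7, now a stereocentre. Written out with its labels, the change is `Cc1ccc(/[CH:7]=[CH:2]/[O:4][CH2:6][CH:1]=[CH2:5])cc1>>Cc1ccc([C@@H:7]([CH2:5][CH:1]=[CH2:6])[CH:2]=[O:4])cc1`.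

The fork lies in no bond at all. Both paths make and break the same bonds between the same two structures. They go by the names boat and chair, the shape of the ring of six reacting atoms at the transition state.

From the structures alone, the forecaster reasoned that the chair would stagger the substituents on the six atoms. It expected the two ends of the array to be eclipsed in the boat. The forecaster reasoned that the tolyl group would project away from the array in the chair. It thought that the same group would face the allyl part at closer range in the boat. The forecaster expected that the chair path would have the lower barrier, by the margin it thought typical for open-chain cases of this kind.

For the energies, the level is ωB97M-V/def2-TZVP//B3LYP-D3(BJ)/def2-SVP in the gas phase and the energies are given in electronic energy, unless something else is named; a barrier is counted from the reactant at its lowest located minimum. The blind forecast that the chair path would have the lower barrier holds: the barrier in electronic energy above the reactant at its lowest located minimum at ωB97M-V/def2-TZVP//B3LYP-D3(BJ)/def2-SVP in the gas phase on the boat path, 36.2 kcal/mol, is higher than that on the chair path, 31.5 kcal/mol. Now the size of the gap. The blind forecast of 5.5 kcal/mol for the gap by which the chair path would lie below the other, both barriers taken in electronic energy above the reactant at its lowest located minimum at ωB97M-V/def2-TZVP//B3LYP-D3(BJ)/def2-SVP in the gas phase, came out 0.8 kcal/mol too large, which counts as a hit. Set side by side, the barrier in electronic energy above the reactant at its lowest located minimum at ωB97M-V/def2-TZVP//B3LYP-D3(BJ)/def2-SVP in the gas phase of the chair path lies 4.7 kcal/mol below that of the boat path, and the chair path is favoured over the boat path, of the paths computed.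

Both paths end in the aldehyde, where the reaction energy in electronic energy between the separate, relaxed molecules of the two sides at ωB97M-V/def2-TZVP//B3LYP-D3(BJ)/def2-SVP in the gas phase on the boat path, -16.6 kcal/mol, and that on the chair path, -16.6 kcal/mol, are about the same. The geometries come from a second method, and with it the barrier in electronic energy above the reactant at its lowest located minimum at B3LYP-D3(BJ)/def2-SVP in the gas phase on the boat path, 29.9 kcal/mol, is higher than that on the chair path, 26.5 kcal/mol.

Now the two transition states themselves, starting with how far apart the reacting atoms stand. The optimised boat structure has C7-C5 at 2.47 Å and O4-C6 at 2.02 Å at the boat transition state. Its chair counterpart has C7-C5 at 2.39 Å and O4-C6 at 1.96 Å at the chair transition state.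

As a second measure, by bond order is meant the Wiberg bond order in the IAO basis, at B3LYP-D3(BJ)/def2-SVP. On the boat path, C7-C5 has covered 25% of the way to its product bond order at the boat transition state, and O4-C6 has covered 62% of the way to its product bond order. On the chair path, C7-C5 has covered 28% of the way to its product bond order at the chair transition state, and O4-C6 has covered 57% of the way to its product bond order. Taking the two changing bonds of each path in turn, at the boat transition state, O4-C6 is further along than C7-C5, and O4-C6 is further along than C7-C5 at the chair transition state. For the new bond, the share of its change in bond order that C7-C5 has made at the boat transition state, 25%, and that at the chair transition state, 28%, are about the same. Placed along the reaction, the transition state is central in both paths.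

Back to the distances, beginning with the bond being lost. O4-C6 at the chair transition state, 1.96 Å, is shorter than that bond at the boat transition state, 2.02 Å. The new bond comes next. C7-C5 at the boat transition state, 2.47 Å, is longer than that bond at the chair transition state, 2.39 Å. And the C7-C5 distance at the transition state: does it go along with the barrier?

In this pair the lower barrier in electronic energy above the reactant at its lowest located minimum at ωB97M-V/def2-TZVP//B3LYP-D3(BJ)/def2-SVP in the gas phase goes with the shorter C7-C5 distance at the transition state.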